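Question: what barrier does the step `C/[C:1](C[N:2](C)[CH:9]=O)=[CH:5]\N>>C[C:1]1([CH:5](N)[CH:9]=O)C[N:2]1C` have in each of two kinds of calculation, where does it stand among the steps of its class, and what is to be allowed for on a next step of that class? As drawn, C1 is an alkene carbon that bears a methyl group and a methylene group, and that methylene group links it to N2; C5, the other alkene carbon, bears one hydrogen and an amino group. N2 is an amide nitrogen with a methyl group, the methylene group and the formyl carbon C9, which bears one hydrogen and the carbonyl oxygen. A carbon-carbon bond forms, a carbon-nitrogen bond forms, a carbon-nitrogen bond breaks and a carbon-carbon double bond becomes a single bond: this pattern the step shares with the other members of its class, steps that start from one molecule, all from two public data sets, all recomputed alike. Membership goes by the changing bonds and by which of them share an atom, not by what else the molecule bears; the largest member has 10 non-hydrogen atoms. The reactant is an open-chain formamide. The N2-C9 bond breaks, which takes the formyl group off N2. The C9-C5 bond forms, which places that group on C5. The N2-C1 bond forms, and the C1-C5 bond drops to a single bond. At the saddle point C1, N2, C9 and C5 form a ring of four atoms. The product holds a new three-membered ring, an aziridine of C1, N2 and the methylene carbon, and C5 now bears an aldehyde group beside its amino group. Gas phase, electronic energies, barriers from the minimum at the reactant end of the path; the geometries come from B3LYP-D3(BJ)/def2-SVP. 74.6 kcal/mol at B3LYP-D3(BJ)/def2-SVP, 72.4 kcal/mol at ωB97M-V/def2-TZVP: this step's barrier moves by -2.2 kcal/mol between the two. That move has a median of -1.7 kcal/mol in its class (182 steps computed alike) and runs from -3.8 kcal/mol to +2.4 kcal/mol in eight of ten: this step lies inside that span. Here the allowance outweighs the class's median move, -1.7 kcal/mol; take the barrier at B3LYP-D3(BJ)/def2-SVP of a next step computed alike and add the median of its class; the barrier at ωB97M-V/def2-TZVP should lie within 4.1 kcal/mol of that: of the steps counted, eight of ten or more bear that out. On this step itself the barrier at B3LYP-D3(BJ)/def2-SVP lies 2.2 kcal/mol from the one at ωB97M-V/def2-TZVP; the median added brings it to 72.9 kcal/mol, 0.5 kcal/mol away: within the allowance. This step belongs to the 182 steps counted.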